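`C[CH:9]([CH3:2])[S@:5](C)=[N:1]C(=O)c1ccccc1Cl`

Nothing gets taken on trust here, so begin with the drawing. S5 is the hub: it carries a methyl group, a double bond to N1 and the secondary carbon C9. C9 in turn carries a methyl group, its own hydrogen and C2, a methyl carbon that holds H2. N1 bears an acyl group, a benzoyl unit with a chlorine on the ring carbon next to the carbonyl. Read in a line, the reacting atoms run H2, C2, C9, S5, N1.

The reaction as drawn is `C[CH:9]([CH3:2])[S@:5](C)=[N:1]C(=O)c1ccccc1Cl>>C[CH:9]=[CH2:2].C[S:5][NH:1]C(=O)c1ccccc1Cl`.

The step drawn here, read from left to right, is a syn elimination of a sulfilimine over five centres, the nitrogen taking the beta hydrogen, giving an alkene and a sulfenamide.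

Now read the two sides against each other. On the right the former H2 sits on N1, so H2-N1 forms and H2-C2 breaks. C9-S5 breaks as well. C9 and C2 end up in the alkene, where C2-C9 rises to a double bond. S5 keeps its methyl group and stays attached to N1, with S5-N1 dropping to a single bond, and the acyl group stays on N1 too. The chlorine-bearing ring has no bond among those drawn as changing.

The drawing leaves the height of the climb and the order of events open, and a sceptic wants both. For all that comes, the setting, unless another is named: electronic energy, B3LYP-D3(BJ)/def2-SVP, the gas phase, with a barrier measured from the minimum at the reactant end of the path. By bond order is meant the Wiberg bond order in the IAO basis.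

Take the climb itself: how far is H2 from N1 there, and how strong is C9-S5? At 24% of the stretch of the path in which the bonds change, the electronic energy at B3LYP-D3(BJ)/def2-SVP in the gas phase is 14.0 kcal/mol above the minimum at the reactant end of the path, with H2-N1 at 1.92 Å (bond order 0.07), H2-C2 at 1.11 Å (0.87), C9-S5 at 2.04 Å (0.79).

Where does the transition state lie on the way? 62% of the stretch of the path in which the bonds change lies before the transition state.

How far have H2-N1, H2-C2 and C9-S5 moved at that saddle point? At the transition state the three forming and breaking bonds stand, on average, at 45% of their change in bond order; under 40% counts as early and over 60% as late, so it is central; the per cent of the stretch measures something else, the place on the way.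

And how high is that saddle point? The calculation finds a barrier of 22.9 kcal/mol above the minimum at the reactant end of the path, in electronic energy at B3LYP-D3(BJ)/def2-SVP in the gas phase. Right beside it stands a barrier of 33.1 kcal/mol above the minimum at the reactant end of the path, in electronic energy at ωB97M-V/def2-TZVP//B3LYP-D3(BJ)/def2-SVP in the gas phase.

Does H2 part from C2 on its own account, or does N1 take it up in the same movement? Along the path H2-C2 and H2-N1 change together.

Is either of those two bonds ahead at the transition state? H2-C2 and H2-N1 are about equally far along at the transition state.

Past the saddle point, how firmly does N1 hold H2, and what is left of H2-C2 and C9-S5? At 74% of the stretch of the path in which the bonds change, the electronic energy at B3LYP-D3(BJ)/def2-SVP in the gas phase is 11.5 kcal/mol above the minimum at the reactant end of the path, with H2-N1 at 1.06 Å (bond order 0.75), H2-C2 at 1.71 Å (0.13), C9-S5 at 2.50 Å (0.18).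

The path goes on beyond the point at 74% of that stretch: the energy there is still 20.4 kcal/mol above the minimum at the product end of the path.

The calculation arrives at a reaction energy that comes to -8.9 kcal/mol between the minima at the two ends of the path, in electronic energy at B3LYP-D3(BJ)/def2-SVP in the gas phase.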